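I start with the groups that flank each moving bond, and I read them before anything else. The step, each time, is a turn around the bond between two aromatic rings, through the plane. All my numbers have a single origin. The source of the energies and structures is OrbMol v2 (a neural network potential).

Here is `c1c[c:9](cc(Cl)c1Cl)-[n:3]1nc([c:5]([c:8]1-[n:2]1[c:4]([CH2:1]C)cc[c:7]1CC)C)C(NCc1cc(c(Cl)cc1)Cl)=O`, molecule A. Of the four atoms beside the axis of molecule A, C4 bears a methylene carbon, C7 bears a methylene carbon, C5 bears a methyl group and N3 bears an aryl ring. Its axis joins N2 of a pyrrole ring to C8 of a pyrazole ring.

Next comes `[c:16]1(cc2NC(=O)COc2c(c1)C)-[c:15]1cc([n:10][n:14]1-[c:17]1[c:12](C)cc(F)c[cH:11]1)C(F)(F)F`, molecule B. Next to the axis of molecule B, C15 bears an aryl ring, N10 is bare, C12 bears a methyl group and C11 bears a hydrogen. This time N14 of a pyrazole ring is bonded to C17 of a benzene ring.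

Last comes `O=C(N)c1c[cH:25][c:22](-[c:20]2[c:18](CCC(O)=O)cc[n:23]2-[c:21]2[cH:26]cc(cc2)-n2cncc2)[c:24]([CH3:19])c1`, molecule C. Of the four atoms beside the axis of molecule C, C24 bears a methyl group, C25 bears a hydrogen, C18 bears a methylene carbon and N23 bears an aryl ring. Here C22 of a benzene ring is bonded to C20 of a pyrrole ring.

The molecules differ in more than the groups beside the axis. Molecule A carries a chlorinated benzyl amide on its pyrazole ring. Molecule B carries a trifluoromethyl group on its pyrazole ring, and its other arm holds a benzene ring fused to a ring with an oxygen and an amide. Molecule C carries an imidazole ring on its aryl group, an amide on its benzene ring and an acid chain on its pyrrole ring.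

How do the barriers rank? I walk through each turn before I touch an energy.

I begin with molecule A and follow the angle. The twist about N2-C8 of molecule A is about 70° in the form it leaves, 8° at the transition state and about 80° in the form it reaches. At the saddle point C4 of molecule A faces N3 and C7 faces C5. At the transition state, where C4 of molecule A meets N3, H1···C9 is down to 2.27 Å. The group joined through C1-C4 of molecule A turns as well, and a turn about N3-C9 of molecule A comes with the motion.

I repeat the walk on molecule B. The twist about N14-C17 of molecule B moves from about 65° through 0° in the transition structure to about 65°. At the transition state C15 of molecule B faces C11 and N10 faces C12. Where C15 of molecule B passes C11, C16···H11 closes to 2.21 Å in the transition state. The group joined through C15-C16 of molecule B turns as well.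

Then I take molecule C through the same steps. The twist about C22-C20 of molecule C is about 65° in the form it leaves, 20° at the saddle point and about 65° in the form it reaches. At the transition state C24 of molecule C faces N23 and C25 faces C18. At the transition state, where C24 of molecule C meets N23, H19···C26 is down to 2.48 Å. The group joined through N23-C21 of molecule C turns as well. The potential was built to copy ωB97M-V with def2-TZVPD.

Now I open the energies. Barriers start from the starting form, in gas-phase electronic energy. I find a saddle point 9.9 kcal/mol above the start for molecule B. I also find a climb of 24.7 kcal/mol to the saddle point for molecule C and a climb of 38.6 kcal/mol to the saddle point for molecule A. Each barrier comes from one starting conformer only.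

I check the end points too. The second minimum of molecule A sits 1.0 kcal/mol above the first. The end minus the start of molecule B is 0.0 kcal/mol, too little to call one the lower. The end minus the start of molecule C comes to 0.6 kcal/mol, and the two count as level. Each molecule has one computed saddle point here, and more may exist. I set the values side by side and write down the ranking. The barriers rise in the order molecule B, molecule C, molecule A.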